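How high is the barrier for this step? Turn to the drawing first, and you will meet the answer further on. Here is the drawing: `COc1ccc2c(c1)[C:2](=[O:7])[C@@H](Cc1ccncc1)CC2.[FeH2:3]<-1<-2(<-[P](C)(CC[NH:1]2CC[P:8]1(C)C)C)<-[C-]#[O+]>>COc1ccc2c(c1)[C@@H:2]([O-:7])[C@@H](Cc1ccncc1)CC2.[FeH+:3]<-1<-2(<-[P](CC[NH:1]2CC[P:8]1(C)C)(C)C)<-[C-]#[O+]`. The step is the shift of a hydride from a pincer complex of iron to a carbonyl group, as far as the ion pair. What sits on the metal? In the starting complex Fe3 bears carbon monoxide and an amine pincer with two dimethylphosphino arms. A neural network potential named OrbMol v2 gave both energies and geometries. Look again at the metal, and you find H3a and H3b both bonded to Fe3, with H1 bonded to N1. On the other partner, C2-O7 is the carbonyl group, and C2 belongs to a ring fused to an aryl ring that carries a methoxy group. The ring carbon next to C2 carries a methylene group joined to a pyridine ring. At the start the two drawn molecules make up a single complex. Which bonds does the step touch? As drawn, C2-H3a forms while Fe3-H3a breaks.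

The forecaster had the drawing, the kind of step, the method and a note on the starting form, but no number. The forecaster began at the iron, where H3a and H3b stood opposite each other and each weakened the other's bond, which made H3a strongly hydridic. It judged the phosphine arms with their methyl groups electron-rich and thought they left the approach open, even with carbon monoxide withdrawing some density, and it expected H1 on the neutral amine N1 to hydrogen-bond to O7 as charge built up, all without the ketone attaching to iron. On the ketone side, it reasoned that the aryl ring took a little electrophilicity away from C2, that the methoxy group gave little direct donation from its meta position, and that the branched neighbouring carbon added only moderate hindrance to an accessible face. Charge separation in the gas phase normally costs a lot, but the forecaster reasoned that the alkoxide stayed tied through H1 to a cation still stabilised by H3b, and that iron gained an open site opposite that strong donor. It therefore expected a modest barrier and an end only slightly uphill, with electrostatic attraction paying for most of the lost hydride bond. With the two sides so even in energy, the saddle point was placed fairly centrally, with H3a stretched from iron and the forming bond from C2 to H3a still long.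

Now turn to the calculation. OrbMol v2 was fitted to ωB97M-V/def2-TZVPD, and a small network taught at that level on like steps corrected the electronic energies. The complex was taken as a singlet throughout. Energies are gas-phase electronic energy, measured from the first minimum. The step needs a 9.3 kcal/mol barrier. The barrier counts from one conformer and arrangement of the partners, and a lower one is not ruled out. The guess of 9.0 kcal/mol for the barrier came out 0.3 kcal/mol too low. And the end of the step? The end lies 5.1 kcal/mol above the start, which leaves 4.2 kcal/mol for the reverse step. On the end minus the start the forecaster offered 3.0 kcal/mol, which is 2.1 kcal/mol too low. What does the saddle point look like? At the transition state C2-H3a measures 1.60 Å, and Fe3-H3a is 1.68 Å in the transition structure. The guess of 1.62 Å for C2-H3a in the transition state lay 0.02 Å too long, and for Fe3-H3a at the saddle the guess stood at 1.67 Å, 0.01 Å too short. Fe3-N1 is 2.06 Å at the saddle point, and Fe3-P8 is 2.20 Å at the saddle. Fe3-H3b is 1.53 Å at the saddle. O7-C2 measures 1.26 Å at the saddle point, and O7···H1 measures 1.71 Å in the transition state. N1-H1 is 1.04 Å in the transition state. Where do H1 and H3a finish? H1 stays on N1, and at the end it holds O7 in an ion pair, and its own move was not followed. At the end H3a still bridges to Fe3, although the drawing gives no bond. No bond lengths are given for the start and the end, as too few were checked. Zero-point energy is not part of the electronic energies, and a hydrogen moves in this step.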